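Bonds to make in `N#C/[CH:8]=[CH:1]/[CH:4]=[CH2:3].CC[CH:9]=[S:2]>>CC[C@@H:9]1[CH2:3][CH:4]=[CH:1][C@H:8](C#N)[S:2]1`: C3-C9 and C8-S2. No bond is lost outright. C9-S2 drops to a single bond, C3-C4 drops to a single bond, C1-C8 drops to a single bond, and C4-C1 rises to a double bond. C3 is the methylene end of the diene, and C8 is its other end, carrying the cyano group. C9 carries the ethyl group and is double-bonded to S2. The product has a six-membered ring holding S2, C9, C3, C4, C1 and C8.

The step drawn here, read from left to right, is a hetero-Diels-Alder reaction of a diene with a thiocarbonyl compound.

The saddle point and the minima on both sides were optimised at B3LYP-D3(BJ)/def2-SVP, and every other level here is a single point on those geometries. At the saddle point the reacting atoms form a ring of six atoms, and its shape is endo, with ethyl as the reference group. Two things to settle: how high is this saddle point above the separated molecules, and how far does that number differ from level to level? And how far below the reactants does the product lie?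

For the convention, what follows is electronic energy at B3LYP-D3(BJ)/def2-SVP in the gas phase, with each barrier counted from the separated molecules, wherever nothing else is named. The starting figure is a barrier of 5.6 kcal/mol above the separated molecules, in electronic energy at B3LYP-D3(BJ)/def2-SVP in the gas phase. The first single point gives a barrier of 8.9 kcal/mol above the separated molecules, in electronic energy at M06-2X/6-31G(d)//B3LYP-D3(BJ)/def2-SVP in the gas phase. The second single point gives a barrier of 6.9 kcal/mol above the separated molecules, in electronic energy at PBE0-D3(BJ)/def2-TZVP//B3LYP-D3(BJ)/def2-SVP in the gas phase.

Now the product side. The starting figure here is a reaction energy that comes to -36.6 kcal/mol between the separate, relaxed molecules of the two sides, in electronic energy at B3LYP-D3(BJ)/def2-SVP in the gas phase. The first single point gives a reaction energy that comes to -41.0 kcal/mol between the separate, relaxed molecules of the two sides, in electronic energy at M06-2X/6-31G(d)//B3LYP-D3(BJ)/def2-SVP in the gas phase. The second gives a reaction energy that comes to -41.0 kcal/mol between the separate, relaxed molecules of the two sides, in electronic energy at PBE0-D3(BJ)/def2-TZVP//B3LYP-D3(BJ)/def2-SVP in the gas phase.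

Back to the barrier, this time as the difference from the geometry's own level, in the same order as before. In electronic energy in the gas phase, the change from B3LYP-D3(BJ)/def2-SVP to M06-2X/6-31G(d)//B3LYP-D3(BJ)/def2-SVP raises the barrier, counted from the separated molecules, by 3.3 kcal/mol. For the second single point, in electronic energy in the gas phase, the change from B3LYP-D3(BJ)/def2-SVP to PBE0-D3(BJ)/def2-TZVP//B3LYP-D3(BJ)/def2-SVP raises the barrier, counted from the separated molecules, by 1.3 kcal/mol.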